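How do I read this step off its drawing, and what does it come to between its two sides?

Start with the drawing and with what sits at the reacting atoms: `C1CO[B:1]([CH2:8][CH:3]=[CH2:4])O1.CC[CH:7]=[O:6]>>CC[C@@H:7]([CH2:4][CH:3]=[CH2:8])[O:6][B:1]1OCCO1`. The step drawn here, read from left to right, is an allylboration of an aldehyde.

Take the left side. The boron compound `[CH2:4]=[CH:3][CH2:8][B:1]1OCCO1` carries an allyl group on B1, and B1 is a member of a five-membered ring with two oxygens and two carbons. The allyl chain is bonded to boron through its methylene carbon C8, then runs on through C3 to C4, the methylene end of the double bond. The aldehyde `CC[CH:7]=[O:6]` has an ethyl group and a hydrogen on its carbonyl carbon C7, and O6 is its carbonyl oxygen.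

The right side is one molecule, `[CH2:8]=[CH:3][CH2:4][C@H:7](CC)[O:6][B:1]1OCCO1`. Two bonds are new there. C4-C7 forms, joining the methylene end of the double bond to the carbonyl carbon, and B1-O6 forms, placing boron on the oxygen of the aldehyde. One bond is gone: C8-B1 breaks. The double bond of the chain has changed place, as C4-C3 drops to a single bond and C3-C8 rises to a double bond, leaving C8 as the new methylene end. O6-C7 drops to a single bond. C7 now carries four different groups, the ethyl group, a hydrogen, O6 and C4, and the drawing gives it a defined configuration.

Throughout this class two molecules become one; both reaction energies are differences between the separate, relaxed molecules of the two sides, product side less reactant side; the level is B3LYP-D3(BJ)/def2-SVP in the gas phase, for geometries and harmonic frequencies too; free energies are for ideal gases at 298.15 K, each species at 1 atm. This step's reaction energy: -42.2 kcal/mol in electronic energy, -23.5 kcal/mol in free energy; the correction is +18.7 kcal/mol. Two molecules end as one, so free motion has turned into vibration: the entropy term alone comes to +15.3 kcal/mol; beside the entropy term stands +3.4 kcal/mol of zero-point energy and thermal enthalpy. Taking every class together, over 22,021 computed steps in which two molecules become one, none larger than 28 non-hydrogen atoms, around a median of +18.1 kcal/mol, four in five of the corrections lie from +16.1 kcal/mol to +19.7 kcal/mol; where no class is known, add 18.1 kcal/mol to the electronic reaction energy and keep a margin of 2.0 kcal/mol. That count is mostly of cycloadditions, though, and a whole class of any kind can lie outside its margin, often at about 15 kcal/mol. The 98 steps counted for this class have their median correction at +16.9 kcal/mol, and four in five of the corrections lie between +15.9 kcal/mol and +18.5 kcal/mol; this step's own correction lies over that range. On a further step of the class the estimate of the reaction energy in free energy is its electronic reaction energy plus 16.9 kcal/mol, give or take 1.6 kcal/mol, that range's farthest reach from its median; both margins are on the correction between the two kinds of energy, neither on the level's own error. Worked on this step, the rule by the count of molecules gives -24.1 kcal/mol; computed: -23.5 kcal/mol; 0.6 kcal/mol apart, inside the count's margin of 2.0 kcal/mol. Worked with the class's median, -42.2 kcal/mol plus 16.9 kcal/mol comes to -25.3 kcal/mol, 1.8 kcal/mol from the computed -23.5 kcal/mol, outside the class's margin of 1.6 kcal/mol; here the coarser rule comes nearer.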